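Let us put up what the forecaster could see, and what not. It saw the two drawn structures, the list of bonds that change, the method and the question. It saw no number from the calculation.

Here is the step: `C/[N:7]=[C:2](\O)[C:9](C)(C)[C:6]#N>>C[N:7]([C:6]#N)[C:2](O)=[C:9](C)C`. In the reactant `C/[N:7]=[C:2](\O)[C:9](C)(C)[C:6]#N` the cyano carbon C6 hangs on the quaternary carbon C9, which also carries two methyl groups. C9 is joined to C2, C2 bears the hydroxy group, and C2 is doubly bonded to N7, which carries a methyl group. In the product `C[N:7]([C:6]#N)[C:2](O)=[C:9](C)C` the cyano group sits on N7. So N7-C6 forms and C9-C6 breaks. C9-C2 rises to a double bond and C2-N7 drops to a single bond. The reacting atoms C9, C2, N7 and C6 make a ring of four atoms at the transition state.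

Now the reasoning from the structures alone. The forecaster pictured the cyano carbon sliding from one end of the three-atom unit to the other with no intermediate. It reasoned that the two methyl groups on C9 and the hydroxy group on C2 should ease the loosening of the cyano fragment. The forecaster thought that the linear pi system of the cyano group could bind to both ends at once, so that the shift should cost less than an alkyl shift. It expected the four-membered arrangement and some charge separation to keep the barrier from being small all the same. For the geometry, the forecaster expected the breaking bond to be stretched well past a single bond. The forming bond should be somewhat shorter than the breaking one, the forecaster argued, because nitrogen is smaller and its developing lone pair would engage C6 soon. With both bonds partial and the charge balanced between the two ends, the saddle point should lie in the middle of the path.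

We turn to the optimised saddle point, and we start with the new bond. The calculation finds N7-C6 measuring 1.46 Å at the transition state, beside N7-C6 measuring 1.34 Å at the product end of the path. The blind forecast of 2.00 Å for N7-C6 at the transition state came out 0.54 Å too long. The old bond starts with C9-C6 measuring 1.47 Å at the reactant end of the path, and the saddle point has C9-C6 measuring 1.91 Å at the transition state. On this length, the forecast of 2.20 Å for C9-C6 came out 0.29 Å too long.

Next, how far has each bond come? A word on definitions: bond orders are Wiberg bond orders in the IAO basis and charges are IAO charges. In the computed structure, N7-C6 stands at 76% of its change in bond order at the transition state, and C9-C6 stands at 53% of its change in bond order. On average the two forming and breaking bonds stand at 64% of their change in bond order. As for where the saddle point lies on the path, the blind forecast that the transition state would be central does not hold: the saddle point is late.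

What remains is the height. For the energies, the level is B3LYP-D3(BJ)/def2-SVP in the gas phase and the energies are given in electronic energy, unless something else is named; a barrier is counted from the minimum at the reactant end of the path. The climb comes out as a barrier of 63.1 kcal/mol in electronic energy above the minimum at the reactant end of the path at B3LYP-D3(BJ)/def2-SVP in the gas phase. The blind forecast of 35.0 kcal/mol for the barrier in electronic energy above the minimum at the reactant end of the path at B3LYP-D3(BJ)/def2-SVP in the gas phase came out 28.1 kcal/mol too low.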